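The labels to watch in `O=[C:2]=[CH:5]F.C[Si](C)(C)OC[CH:9]=[O:3]>>C[Si](C)(C)OC[C@H:9]1[C@H:5](F)[C:2](=O)[O:3]1` are those of the two bonds to be made, C5-C9 and C2-O3, and of the two double bonds that drop to single bonds, C5-C2 and C9-O3. The step drawn here, read from left to right, is a [2+2] cycloaddition of a ketene with a carbonyl compound to a beta-lactone. Two molecules stand on the left. The ketene `O=[C:2]=[CH:5]F` carries a fluorine and a hydrogen on C5, and C2 is its central carbon, doubly bonded to C5 and to an oxygen of its own. The aldehyde `C[Si](C)(C)OC[CH:9]=[O:3]` has its carbonyl group between C9 and O3; C9 bears a hydrogen and a methylene group, and that methylene leads through an oxygen to a trimethylsilyl group. One molecule stands on the right, `C[Si](C)(C)OC[C@@H:9]1[O:3][C:2](=O)[C@H:5]1F`, and every atom of both starting molecules ends up in it. It contains one four-membered ring with a carbonyl group in it. In this product O3 is the ring oxygen of the lactone and C2 its carbonyl carbon. C5 carries the fluorine next to that carbonyl, and C9, bonded to O3, carries the silyl ether side chain. Both C5 and C9 are drawn as stereocentres, each with a defined configuration. The class is one in which two molecules become one; the geometries, the harmonic frequencies and the energies all come from one level, B3LYP-D3(BJ)/def2-SVP in the gas phase; each reaction energy is the difference between the separate, relaxed molecules of the two sides: what the product side has, less what the reactant side has; 298.15 K, every species an ideal gas at 1 atm. This step's reaction energy: -47.1 kcal/mol in electronic energy, -28.7 kcal/mol in free energy; the correction is +18.4 kcal/mol. +14.5 kcal/mol is the entropy term by itself: two freely moving molecules have become one, which trades translation and rotation for vibration; beside the entropy term stands +3.9 kcal/mol of zero-point energy and thermal enthalpy. Taking every class together, over 22,021 computed steps in which two molecules become one, none larger than 28 non-hydrogen atoms, the middle one of the corrections is +18.1 kcal/mol; four in five stay between +16.1 kcal/mol and +19.7 kcal/mol; for a similar step of a class not counted here: add 18.1 kcal/mol to its electronic reaction energy; margin 2.0 kcal/mol. The margin is too narrow for some kinds of joining, though, whose correction is only about 15 kcal/mol. Counting this class alone, 383 steps give a median correction of +18.2 kcal/mol, four in five between +17.1 kcal/mol and +19.0 kcal/mol; this step's own correction lies inside that range. With the class known, add 18.2 kcal/mol to a further step's electronic reaction energy to get the one in free energy, with a margin of 1.1 kcal/mol, as far as that range reaches from the median; such a margin covers the correction alone and says nothing of how accurate either reaction energy is. On this step, by the count of molecules alone, -47.1 kcal/mol plus 18.1 kcal/mol gives -29.0 kcal/mol, 0.3 kcal/mol from the computed -28.7 kcal/mol: inside the count's margin of 2.0 kcal/mol. Worked with the class's median, -47.1 kcal/mol plus 18.2 kcal/mol comes to -28.9 kcal/mol, 0.2 kcal/mol from the computed -28.7 kcal/mol, inside the class's margin of 1.1 kcal/mol; the nearer estimate is the class's.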